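`CCO[C@@:7]1(C)[CH2:8][CH:9]=[N:1]1`

Student: If the 4-pyridyl group on C7 is replaced by an ethoxy group, what happens to the opening of the ring?

Tutor: Start with what stays the same. Both reactants are four-membered rings of three carbons and one nitrogen, each with a methyl group on the carbon that bears the varied group. The ethoxy member runs `CCO[C@@:7]1(C)[CH2:8][CH:9]=[N:1]1>>CCO/[C:7](C)=[N:1]/[CH:9]=[CH2:8]`, and the 4-pyridyl member runs `C[C@@:7]1(c2ccncc2)[CH2:8][CH:9]=[N:1]1>>C/[C:7](c1ccncc1)=[N:1]\[CH:9]=[CH2:8]`. In both, C8-C7 breaks, C8-C9 rises to a double bond, N1-C7 rises to a double bond and C9-N1 drops to a single bond. The ring opens to a chain running C7, N1, C9, C8.

What changes is one group on C7, and nothing else. That group sits directly on an atom that loses a bond, at one end of the breaking bond C8-C7. Three questions are open. How high is the barrier in each member? What charge sits on each end of the breaking bond at the transition state? And where does each step end?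

For everything below, unless the sentence names something else, read every energy as electronic energy at ωB97M-V/def2-TZVP on geometries from B3LYP-D3(BJ)/def2-SVP in the gas phase and every barrier as measured from the reactant at its lowest located minimum. The barrier comes first. In the calculation, from the 4-pyridyl member to the ethoxy member the barrier in electronic energy above the reactant at its lowest located minimum at ωB97M-V/def2-TZVP//B3LYP-D3(BJ)/def2-SVP in the gas phase goes down by 11.0 kcal/mol, from 36.7 kcal/mol to 25.7 kcal/mol.

Now to the transition states. Throughout, the charges are IAO charges and the bond orders are of Wiberg's kind, in the IAO basis, at B3LYP-D3(BJ)/def2-SVP. On the position along the path, the transition state is central in both members. Begin at C7, the atom that carries the changed group. At this end of the breaking bond, the charge on C7 at the transition state of the ethoxy member, 0.37 e, is more positive than that at the transition state of the 4-pyridyl member, 0.19 e.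

Leave the saddle point for a moment and look at where each step ends. The calculation has it that the reaction energy in electronic energy between the reactant and the product, each at its lowest located minimum at ωB97M-V/def2-TZVP//B3LYP-D3(BJ)/def2-SVP in the gas phase for the 4-pyridyl member, -4.7 kcal/mol, is higher than that for the ethoxy member, -15.2 kcal/mol. For the level of the geometries, the barrier in electronic energy above the reactant at its lowest located minimum at B3LYP-D3(BJ)/def2-SVP in the gas phase for the 4-pyridyl member, 31.6 kcal/mol, is higher than that for the ethoxy member, 21.7 kcal/mol.

Back to the transition state and the other end of the breaking bond, C8. There, the charge on C8 at the transition state of the ethoxy member, -0.41 e, is more negative than that at the transition state of the 4-pyridyl member, -0.36 e.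

Does the charge on C8 go along with the barrier in this pair?

In this pair the lower barrier in electronic energy above the reactant at its lowest located minimum at ωB97M-V/def2-TZVP//B3LYP-D3(BJ)/def2-SVP in the gas phase goes with the more negative charge on C8 at the transition state.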